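Let us begin with what the forecaster could see: the structures, the bonds that change, the level and the medium. It could see no number of the calculation. On the board we have `COc1c(ccc(c1)-c1noc2[C@H](CCCc12)[N:6](CCC[CH2:2][Br:3])C)-n1cnc(c1)C>>c1(cc(c(-n2cnc(C)c2)cc1)OC)-c1c2c([C@H](CCC2)[N+:6]2(CCC[CH2:2]2)C)on1.[Br-:3]`. The change drawn is a ring closure in which an amine expels bromide from its own chain. In the reactant, N6 carries a methyl group, a ring carbon and a chain of four carbons, and C2 at the far terminus of that chain bears Br3. In the product, N6 bears a formal positive charge and Br3 stands apart as bromide. N6-C2 forms and C2-Br3 breaks. The drawn product holds a new five-membered ring.

The forecaster reasoned that a neutral molecule would become a separated cation and anion. It argued that in the gas phase only the attraction between the departing bromide and the developing ammonium centre would offset the growing charge. The forecaster reasoned that this charge creation would push the barrier up. A primary carbon at C2 and bromide as the leaving group should help the attack. The short tether should keep N6, C2 and Br3 from a linear arrangement, and that should cost some orbital overlap. The neighbouring isoxazole ring should reduce the donating power of N6 a little. The forecaster judged these effects against each other and committed to one figure for the barrier. The forecaster pictured a late transition state, with the carbon-bromine bond stretched and the new bond largely formed. The forecaster reasoned that the ring constraint would make the forming bond slightly long compared with an untethered case.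

Now we turn to the calculation. A neural network potential named OrbMol v2 supplied both energies and geometries. Numbers mean gas-phase electronic energy, counted from the starting minimum. The reactant faces a barrier of 25.3 kcal/mol. The blind forecast of 24.0 kcal/mol for the barrier ended up 1.3 kcal/mol too low. For the whole step we write down a reaction energy that comes to 3.3 kcal/mol from one end of the path to the other, the products staying together as an ion pair. The path started from a single starting conformer.

Let us look at the new bond. The transition state shows an N6-C2 length of 2.03 Å at the transition state. The forecast of 2.05 Å for N6-C2 ended up 0.02 Å too long. In the product we read N6-C2 measuring 1.54 Å in the path's last minimum. GFN2-xTB gave the bond orders, of Wiberg's kind. At the saddle point we note a bond order of 0.34 for N6-C2 at the transition state beside a bond order of 0.53 for C2-Br3. By this measure, the new bond is less far along than the largely formed bond that the forecaster pictured.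

Now the carbon-bromine bond. In the reactant we find C2-Br3 measuring 1.96 Å at the start of the path. The saddle point has C2-Br3 at 2.53 Å at the saddle point. The guess of 2.60 Å for C2-Br3 turned out 0.07 Å too long. The potential aims to copy ωB97M-V in def2-TZVPD. The reaction energy is uphill only because nothing solvates the ions in the gas phase: in a polar solvent such a ring closure runs downhill, to the ammonium salt.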